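Start with the drawing, as I would with any new pair of substrates: `Fc1cccc([C:2]([CH:3]=[C:6]=[O:9])=[O:8])c1.C[C:4]#[CH:7]>>C[c:4]1[c:6](=[O:9])[cH:3][c:2](-c2cccc(F)c2)[o:8][cH:7]1`. In the ketene partner, C2 carries the 3-fluorophenyl group and is double-bonded to the carbonyl oxygen O8. C3 links C2 to the ketene carbon C6, and O9 sits on C6. Propyne brings C4, which carries the methyl group, and the terminal carbon C7. O8-C7 forms and C6-C4 forms. The product, `Cc1coc(-c2cccc(F)c2)cc1=O`, has a six-membered ring with one oxygen in it.

The second member is `[O:9]=[C:6]=[CH:3][C:2](=[O:8])C1CCCC1`, with a cyclopentyl ring in place of the aryl ring. Propyne and the ketene end stay the same in both reactions. The changed group stands on C2, an atom that forms no new bond itself, right beside O8, where one of the new bonds forms.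

What might a chemist make of that swap from the structures alone? The forecaster reasoned that the aryl ring would pull electron density out of the four-atom stretch from O8 to C6 through conjugation and through the fluorine. It reasoned that this should lower the accepting orbital and make C6 a better partner for C4. The forecaster expected the cyclopentyl ring to be a weak donor with no conjugation. The forecaster thought the branching next to C2 would stand in the way of C7 near O8. The forecaster concluded that the 3-fluorophenyl member should have the lower barrier, and it guessed a figure for the gap.

Unless something else is named, an energy here is an electronic energy at ωB97M-V/def2-TZVP on geometries from B3LYP-D3(BJ)/def2-SVP in the gas phase, and a barrier is counted from the separated molecules. On the order of the two members, the blind forecast that the 3-fluorophenyl member would have the lower barrier holds: the barrier in electronic energy above the separated molecules at ωB97M-V/def2-TZVP//B3LYP-D3(BJ)/def2-SVP in the gas phase for the 3-fluorophenyl member, 24.6 kcal/mol, is lower than that for the cyclopentyl member, 25.8 kcal/mol. The blind forecast of 1.5 kcal/mol for the gap by which the 3-fluorophenyl member would lie below the other, both barriers taken in electronic energy above the separated molecules at ωB97M-V/def2-TZVP//B3LYP-D3(BJ)/def2-SVP in the gas phase, came out 0.3 kcal/mol too large, which counts as a hit. Going from the cyclopentyl ring to the 3-fluorophenyl group on C2, the barrier in electronic energy above the separated molecules at ωB97M-V/def2-TZVP//B3LYP-D3(BJ)/def2-SVP in the gas phase of the 3-fluorophenyl member lies 1.2 kcal/mol below that of the cyclopentyl member.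

Now for the transition states themselves. C2 is bonded to O8. The bonds to ask about are O8-C7 and then C6-C4. The optimised structures have 2.19 Å for O8-C7 and 2.10 Å for C6-C4 at the transition state of the 3-fluorophenyl member, and 2.19 Å for O8-C7 and 2.14 Å for C6-C4 at the transition state of the cyclopentyl member. By bond order is meant the Wiberg bond order in the IAO basis, at B3LYP-D3(BJ)/def2-SVP. The two members are about the same in the O8-C7 distance, the mean share of their change in bond order that the two forming bonds have made and the synchronicity, all at the transition state. The one distance to look at closely is C6-C4, at the ketene carbon: C6-C4 at the transition state of the cyclopentyl member, 2.14 Å, is longer than that bond at the transition state of the 3-fluorophenyl member, 2.10 Å. As for the position on the path, the transition state is early in both members.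

Then comes the end of the step, with the ring closed and the new bonds made. Here the reaction energy in electronic energy between the separate, relaxed molecules of the two sides at ωB97M-V/def2-TZVP//B3LYP-D3(BJ)/def2-SVP in the gas phase for the cyclopentyl member, -56.3 kcal/mol, and that for the 3-fluorophenyl member, -55.7 kcal/mol, are about the same. A second pair of barriers closes the comparison, and there the barrier in electronic energy above the separated molecules at B3LYP-D3(BJ)/def2-SVP in the gas phase for the cyclopentyl member, 18.1 kcal/mol, is higher than that for the 3-fluorophenyl member, 16.3 kcal/mol.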